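`COc1cccc([C:8]2=[C:9](C)[CH2:5][S@@:3](=O)[O:1][CH2:4]2)c1`

C5-S3 and C4-O1 are the bonds to watch in `COc1cccc([C:8]2=[C:9](C)[CH2:5][S@@:3](=O)[O:1][CH2:4]2)c1`, and both have to break. Reading round the ring by its labels: C8 is double-bonded to C9, C9 goes to C5, C5 to S3, S3 to O1, O1 to C4, and C4 back to C8. That is a ring of six atoms. S3 also carries an oxygen outside the ring, C8 carries the methoxyphenyl group and C9 a methyl group. The change as drawn is `COc1cccc([C:8]2=[C:9](C)[CH2:5][S@@:3](=O)[O:1][CH2:4]2)c1>>COc1cccc([C:8]([C:9](C)=[CH2:5])=[CH2:4])c1.O=[S:3]=[O:1]`. With those two bonds gone, the carbon frame has to reorganise: C5-C9 rises to a double bond, C8-C4 rises to a double bond, and C9-C8 drops to a single bond. On the sulfur side, O1-S3 rises to a double bond. What comes out is the diene `C=C(C)C(=C)c1cccc(OC)c1` and sulfur dioxide, `O=S=O`.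

Up to here there is one set of bonds. The drawn changes are the same for both paths, and the paths go by the names endo and exo. On each of them the reacting atoms form a ring of six atoms at the transition state. Both paths leave the same starting ring and reach the same two molecules. As somebody who has to plan around this ring, I have three questions. How high is each barrier? What sets the two transition states apart? How evenly do the two breaking bonds go on each path?

The transition states need two terms defined: by bond order is meant the Wiberg bond order in the IAO basis, by charge the IAO charge, at B3LYP-D3(BJ)/def2-SVP. Where along the path does each transition state stand? The transition state is central in both paths, and the two paths are about the same in the mean share of their change in bond order that the two breaking bonds have made, the charge on C5 and the charge on C4, all at the transition state. Next comes O1, the oxygen end of the breaking C4-O1 bond. The optimised endo structure shows O1 with a charge of -0.70 e at the endo transition state, and the exo structure shows O1 with a charge of -0.68 e at the exo transition state.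

Now the energies. Energies are given in electronic energy at ωB97M-V/def2-TZVP//B3LYP-D3(BJ)/def2-SVP in the gas phase, unless something else is named, and a barrier is counted from the reactant at its lowest located minimum. For the overall change, the calculation says that the reaction energy in electronic energy between the separate, relaxed molecules of the two sides at ωB97M-V/def2-TZVP//B3LYP-D3(BJ)/def2-SVP in the gas phase on the exo path, 10.8 kcal/mol, and that on the endo path, 10.8 kcal/mol, are about the same. And the barriers themselves? In the computed profiles, going from the exo path to the endo path lowers the barrier in electronic energy above the reactant at its lowest located minimum at ωB97M-V/def2-TZVP//B3LYP-D3(BJ)/def2-SVP in the gas phase by 4.8 kcal/mol, from 26.8 kcal/mol to 22.0 kcal/mol. On these numbers, the endo path is favoured over the exo path, of the paths computed.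

What sets the two transition states apart? S3 is the atom that ends up holding both oxygens, and its charge is one place to look: the charge on S3 at the endo transition state, 1.27 e, is more positive than that at the exo transition state, 1.24 e. How evenly do the two breaking bonds go? Here the optimised structures give a plain answer: the synchronicity at the endo transition state, 0.88, is smaller than that at the exo transition state, 0.96. Another pair of barriers stands beside these: the barrier in electronic energy above the reactant at its lowest located minimum at B3LYP-D3(BJ)/def2-SVP in the gas phase on the endo path, 16.9 kcal/mol, is lower than that on the exo path, 21.5 kcal/mol.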